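I start with what is drawn. The reactant is `O=C1[C@@H]2C[C@@H]2[O:3][CH2:7]1`. C7 is a methylene carbon inside a five-membered ring. On one side it is bonded to the ring oxygen O3. On the other side it is bonded to the carbonyl carbon. A cyclopropane is fused to the ring at the two carbons away from C7. C7 carries two hydrogens, H7a and H7b.

Now the products: `[H][H]` and `[O-]C1=[C:7]=[O+:3][C@H]2C[C@@H]12`. Both hydrogens leave the same carbon. C7-H7a breaks. C7-H7b breaks. H7a-H7b forms. The three reacting atoms C7, H7a and H7b make a three-membered ring at the transition state. C7 is left with two neighbours only, and C7-O3 rises to a double bond in the drawing, as does the bond from C7 to the carbonyl carbon, while the carbonyl double bond drops to a single bond, with a positive charge on O3 and a negative charge on the former carbonyl oxygen.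

What would one expect from this alone? The forecaster reasoned that two bonds from carbon to hydrogen are given up while only one new bond is gained, so the barrier should be very high. It reasoned that the oxygen and the carbonyl group next to C7 should ease the cost somewhat. The forecaster thought the product would lie high above the reactant, so the transition state should be late. The forecaster pictured H7b swinging out first, with the bond between the two hydrogens expected to form only as the second hydrogen departs. It expected C7-H7b to change before H7a-H7b. One stage through one transition state, with no intermediate, was expected.

I fix my conventions before I follow the path: the level is B3LYP-D3(BJ)/def2-SVP in the gas phase and the energies are given in electronic energy, unless something else is named; a barrier is counted from the minimum at the reactant end of the path. Also, charges are IAO charges and bond orders are Wiberg bond orders in the IAO basis.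

I walk from the reactant end. What do the two hydrogens and C7 look like on the way up? The calculation gives a point there: 22% into the stretch of the path in which the bonds change, the electronic energy at B3LYP-D3(BJ)/def2-SVP in the gas phase stands at 66.6 kcal/mol above the minimum at the reactant end of the path; H7a-H7b is 1.31 Å long (bond order 0.06), C7-H7a is 1.59 Å long (0.68), C7-H7b is 1.12 Å long (0.86).

Next I look at the top of the profile, at the same three bonds. There, 56% into that stretch the energy stands at 88.0 kcal/mol; H7a-H7b is 0.89 Å long (bond order 0.53), C7-H7a is 1.98 Å long (0.33), C7-H7b is 1.38 Å long (0.43).

Where does the transition state lie within the stretch? By the calculation, the transition state comes at 56% of the stretch of the path in which the bonds change. On its position: the blind forecast that the transition state would be late does not hold: judged by how far the bond changes have come, the transition state is central.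

Now each bond by itself. How far along the stretch does each reach its midpoint? For the hydrogen that I named with the label seven, C7-H7a is half changed at 44% of the stretch of the path in which the bonds change. For the other hydrogen, C7-H7b is half changed at 53% of that stretch. So the guess that H7b would swing out first does not hold: H7a leaves first. For the new bond, H7a-H7b is half changed at 54% of that stretch. At the top itself, C7-H7b and H7a-H7b are about equally far along at the transition state. On the sequence: the blind forecast that C7-H7b would change before H7a-H7b along the path stays open: the calculation does not settle it.

How many stages does the path have? On that question, the forecast that the path would run in one stage holds: the path runs in one stage.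

Now the height. The calculation gives an 88.0 kcal/mol barrier in electronic energy above the minimum at the reactant end of the path at B3LYP-D3(BJ)/def2-SVP in the gas phase. With the second functional on the same geometries it gives a 91.4 kcal/mol barrier in electronic energy above the minimum at the reactant end of the path at ωB97M-V/def2-TZVP//B3LYP-D3(BJ)/def2-SVP in the gas phase. On the height, the blind forecast of 90.0 kcal/mol for the barrier in electronic energy above the minimum at the reactant end of the path at B3LYP-D3(BJ)/def2-SVP in the gas phase came out 2.0 kcal/mol too high, which counts as a hit.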